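Look at the two structures with me, and begin where the forecaster began. On seeing `O/[CH:6]=[CH:5]/[OH:3]` turn into `[H]/[O+:3]=[C-:5]/[CH2:6]O`, the forecaster thought of a hydrogen hopping from one carbon to its neighbour. You can read the rest off the drawing yourself. H5 sits on C5 in the reactant and on C6 in the product. C5-H5 breaks and C6-H5 forms. C5 keeps only O3 and C6 as partners, C5-O3 rises from a single to a double bond as drawn, and C6 ends with four single bonds. The three reacting atoms, C5, H5 and C6, close a ring of three atoms at the transition state.

How did the forecaster get to a barrier? The forecaster reasoned that a carbon with only two partners would lie high above the starting molecule. It reasoned that the way back, from that carbon to the double bond, should cost something too, since the lone pair of the neighbouring oxygen was thought to steady the product. The forecaster concluded that the forward barrier should be the energy of reaction plus that return barrier.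

And the look of the saddle point? The forecaster argued that so costly a step should have a late transition state. It pictured the hydrogen bridging the two carbons and expected it to sit closer to C6 than to C5.

Now to the calculation, starting with geometry. What does the old bond look like at the start? The optimised reactant has C5-H5 at 1.10 Å at the reactant end of the path. At the saddle point you find C5-H5 at 1.32 Å at the transition state. On this stretched bond, the forecast of 1.45 Å for C5-H5 is 0.13 Å longer than the calculated value and counts as a hit. What about the other side of the bridge? There the same structure shows C6-H5 at 1.35 Å, on its way to C6-H5 at 1.12 Å at the product end of the path. The blind forecast of 1.26 Å for C6-H5 at the transition state is 0.09 Å shorter than the calculated value and counts as a hit.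

Next, how high is the climb? A word on conventions: unless something else is named, an energy here is an electronic energy at ωB97M-V/def2-TZVP on geometries from B3LYP-D3(BJ)/def2-SVP in the gas phase, and a barrier is counted from the minimum at the reactant end of the path. For this hydrogen shift the computed path has a barrier in electronic energy above the minimum at the reactant end of the path at ωB97M-V/def2-TZVP//B3LYP-D3(BJ)/def2-SVP in the gas phase that comes to 58.7 kcal/mol. Set against that number, the blind forecast of 68.0 kcal/mol for the barrier in electronic energy above the minimum at the reactant end of the path at ωB97M-V/def2-TZVP//B3LYP-D3(BJ)/def2-SVP in the gas phase lies 9.3 kcal/mol over the calculated value. The product end of the path gives a reaction energy in electronic energy between the minima at the two ends of the path at ωB97M-V/def2-TZVP//B3LYP-D3(BJ)/def2-SVP in the gas phase that comes to 40.1 kcal/mol.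

Finally, how far have the two bonds come at the top? You need one more convention here: the bond orders are of Wiberg's kind, in the IAO basis and the charges are IAO charges, at B3LYP-D3(BJ)/def2-SVP. The bridging hydrogen is tied in by a C5-H5 bond order of 0.47 at the transition state and a C6-H5 bond order of 0.43. In terms of progress, C5-H5 has made 51% of its change in bond order, and C6-H5 has made 47% of its change in bond order. On average the two forming and breaking bonds stand at 49% of their change in bond order. As to where that places the top of the path, the blind forecast that the transition state would be late does not hold: the saddle point is central.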